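In the azide `Fc1c(F)c(F)c([N:3]=[N+:7]=[N-:6])c(F)c1F`, N3 carries the pentafluorophenyl ring, N7 stands in the middle of the nitrogen chain, and N6 is the bare terminal atom. In the alkene `O=C1C[C:5](=[CH2:2])C(=O)O1`, C2 is an exocyclic methylene end with two hydrogens, while C5 is a ring carbon bonded to a carbonyl carbon and to the ring methylene. That ring holds five atoms: C5, the ring methylene, two carbonyl carbons and the one oxygen joining them. The two ends of each partner differ, so two pairings can be drawn from the same starting structures.

On the substituted carbon at terminal nitrogen path, N3-C2 forms and N6-C5 forms, giving `O=C1C[C@:5]2([CH2:2][N:3](c3c(F)c(F)c(F)c(F)c3F)[N:7]=[N:6]2)C(=O)O1`. On the substituted carbon at substituted nitrogen path, N3-C5 forms and N6-C2 forms, giving `O=C1C[C@@:5]2([CH2:2][N:6]=[N:7][N:3]2c2c(F)c(F)c(F)c(F)c2F)C(=O)O1`. Each product holds a new five-membered ring of three nitrogens and two carbons. In both products the bond between C2 and C5 has dropped to a single bond, and N3-N7 has dropped to a single bond as well.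

Which pairing should be favoured? The forecaster reasoned that the alkene would be strongly electron-poor. It expected the largest empty-orbital coefficient to lie on C2. The forecaster reasoned that the azide should still react mainly through its filled orbital, even with the pentafluorophenyl ring drawing density away. That orbital was mistakenly expected to be concentrated on N6, though in an azide its larger coefficient lies on the substituted nitrogen, here N3. From that mistaken premise, the forecaster argued that N6 should pair with C2 and N3 with C5. On the same premise, the forecaster wrongly thought that the other pairing would fight the polarization of both partners. It also expected a penalty on the N3-C5 pairing, with the quaternary carbon next to the nitrogen bearing the aryl ring. The forecaster judged that this penalty would erode the supposed electronic preference without overturning it. The forecaster judged that the gap between the barriers would be the supposed polar matching less that penalty. The forecaster expected that the substituted carbon at substituted nitrogen path would have the lower barrier.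

Energies are given in electronic energy at ωB97M-V/def2-TZVP//B3LYP-D3(BJ)/def2-SVP in the gas phase and a barrier is counted from the separated molecules, unless something else is named. On the order of the two barriers, the blind forecast that the substituted carbon at substituted nitrogen path would have the lower barrier holds: the barrier in electronic energy above the separated molecules at ωB97M-V/def2-TZVP//B3LYP-D3(BJ)/def2-SVP in the gas phase on the substituted carbon at substituted nitrogen path, 14.4 kcal/mol, is lower than that on the substituted carbon at terminal nitrogen path, 15.5 kcal/mol. The blind forecast of 2.0 kcal/mol for the gap by which the substituted carbon at substituted nitrogen path would lie below the other, both barriers taken in electronic energy above the separated molecules at ωB97M-V/def2-TZVP//B3LYP-D3(BJ)/def2-SVP in the gas phase, came out 0.9 kcal/mol too large, which counts as a hit. Side by side, the barrier in electronic energy above the separated molecules at ωB97M-V/def2-TZVP//B3LYP-D3(BJ)/def2-SVP in the gas phase of the substituted carbon at substituted nitrogen path lies 1.1 kcal/mol below that of the substituted carbon at terminal nitrogen path. The substituted carbon at substituted nitrogen path is favoured over the substituted carbon at terminal nitrogen path, of the paths computed.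

What separates the two saddle points? For these transition states, where the reacting atoms form a ring of five atoms, by bond order is meant the Wiberg bond order in the IAO basis, at B3LYP-D3(BJ)/def2-SVP. Taking the forming bonds of the one path, N3-C2 has made 40% of its change in bond order at the transition state of the substituted carbon at terminal nitrogen path, and N6-C5 has made 32% of its change in bond order. For the rival pair of bonds, N3-C5 has made 28% of its change in bond order at the transition state of the substituted carbon at substituted nitrogen path, and N6-C2 has made 48% of its change in bond order. N6-C2 is further along than N3-C5 at the transition state of the substituted carbon at substituted nitrogen path. Across the two saddle points, the mean share of their change in bond order that the two forming bonds have made at the transition state of the substituted carbon at terminal nitrogen path, 36%, and that at the transition state of the substituted carbon at substituted nitrogen path, 38%, are about the same. In the calculation, the transition state is early in both paths. The two part on another measure: the synchronicity at the transition state of the substituted carbon at terminal nitrogen path, 0.89, is larger than that at the transition state of the substituted carbon at substituted nitrogen path, 0.74.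

Turning to the products, the reaction energy in electronic energy between the separate, relaxed molecules of the two sides at ωB97M-V/def2-TZVP//B3LYP-D3(BJ)/def2-SVP in the gas phase on the substituted carbon at terminal nitrogen path, -26.5 kcal/mol, and that on the substituted carbon at substituted nitrogen path, -26.0 kcal/mol, are about the same. A final comparison takes the barriers at the level used for the geometries: the barrier in electronic energy above the separated molecules at B3LYP-D3(BJ)/def2-SVP in the gas phase on the substituted carbon at substituted nitrogen path, 7.4 kcal/mol, is lower than that on the substituted carbon at terminal nitrogen path, 9.5 kcal/mol.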